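The ring of `C[c:9]1[n:1][n:6][cH:2][n:11][n:4]1` holds four nitrogen atoms and two carbon atoms. C9 carries a methyl group and C2 carries a hydrogen atom; N1 and N4 flank C9, while N6 and N11 flank C2. The alkene `[CH2:7]=[C:3](C)CC` has a terminal methylene end, C7, and a substituted end, C3, which carries a methyl group and an ethyl group. In the product `CC[C@:3]1(C)[CH2:7][C@H:2]2[N:6]=[N:1][C@:9]1(C)[N:4]=[N:11]2`, C9 is bonded to C3 and C2 is bonded to C7, and these two new bonds bridge the ring. C3-C7 drops to a single bond. N1-N6 and N4-N11 are drawn as double bonds in the product, and C9 and C2 are joined to their ring nitrogens by single bonds. The pairing of C9 with C3 joins the two carbons that carry alkyl groups, and the pairing of C2 with C7 joins the two that carry none.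

The forecaster reasoned that the groups at the C9-C3 end should delay that bond. It argued that C7 would be the more nucleophilic alkene carbon and that C2 would be the more electrophilic ring carbon. The forecaster concluded that C2-C7 should change before C9-C3. The forecaster reasoned that an alkene with two alkyl groups on one carbon would be a moderate donor and that the methyl group on C9 would raise the barrier slightly. The forecaster expected an early transition state since the reaction should be strongly exothermic. It concluded that the path would run in one stage with a single transition state.

The path can now be followed from the reactant end, and two conventions apply to everything that comes next. The level is B3LYP-D3(BJ)/def2-SVP in the gas phase and the energies are given in electronic energy, unless something else is named; a barrier is counted from the complex of the two partners. Likewise, bond orders are Wiberg bond orders in the IAO basis. The distances between the two carbon pairs are what there is to look at near the reactant end. 1% into the stretch of the path in which the bonds change, the electronic energy at B3LYP-D3(BJ)/def2-SVP in the gas phase stands at 6.4 kcal/mol above the complex of the two partners; C9-C3 is 2.81 Å long (bond order 0.04), C2-C7 is 2.57 Å long (0.07).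

The saddle point comes next on the way. Where does it lie? The transition state lies at 49% of the stretch of the path in which the bonds change. The climb to that point comes out as a 16.8 kcal/mol barrier in electronic energy above the complex of the two partners at B3LYP-D3(BJ)/def2-SVP in the gas phase. Beside it stands a 19.8 kcal/mol barrier in electronic energy above the complex of the two partners at ωB97M-V/def2-TZVP//B3LYP-D3(BJ)/def2-SVP in the gas phase. The blind forecast of 15.0 kcal/mol for the barrier in electronic energy above the complex of the two partners at B3LYP-D3(BJ)/def2-SVP in the gas phase lies 1.8 kcal/mol under the calculated value and counts as a hit. On the position of the saddle point, the blind forecast that the transition state would be early holds: judged by how far the bond changes have come, the transition state is early.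

Do the two new bonds change together or one after the other? The midpoint of each bond's change is the measure to look at. C2-C7 is half changed at 51% of the stretch of the path in which the bonds change, and C9-C3 is half changed at 65% of that stretch. The blind forecast that C2-C7 would change before C9-C3 along the path has the numbers leaning its way: they put C2-C7 ahead, though not by enough on every measure for a firm call.

The same two carbon pairs are the thing to look at again near the product end. 99% into the stretch of the path in which the bonds change, the electronic energy at B3LYP-D3(BJ)/def2-SVP in the gas phase stands at 7.0 kcal/mol below the complex of the two partners; C9-C3 is 1.77 Å long (bond order 0.82), C2-C7 is 1.57 Å long (0.93). Seen over its full length, the blind forecast that the path would run in one stage holds: the path has a single stage.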